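I read the step as drawn: `c1(n(-c2ccccc2)nc(c1)C)OC[C@H]1CCC[N:7]1Cc1ccccc1.[CH2:6](C=C)[Br:5]>>C=C[CH2:6][N@+:7]1(Cc2ccccc2)CCC[C@@H]1COc1cc(C)nn1-c1ccccc1.[Br-:5]`. N7-C6 has to form and C6-Br5 has to break. In kind, the step is a displacement of halide from an alkyl halide by a tertiary amine. The substrate holds a five-membered ring with one nitrogen, and a benzyl group stands on that nitrogen. In the product N7 bears four carbon substituents and a formal positive charge, and bromide stands as an anion.

One saddle point lies between these two sides. I ask three things. How high is it? In which kind of energy do I state that height? From which zero do I count it? I take them in turn.

I fix my convention now: the scale is gas-phase electronic energy, from the isolated molecules, except where stated. The geometries and energies were computed with OrbMol v2 (a neural network potential). The saddle point of this step carries a 21.9 kcal/mol barrier, in electronic energy, above the separate molecules. The path was followed from a single initial conformer.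

Next comes the kind of energy. I leave the bare electronic energy and go to free energy. The treatment of low modes after Grimme gives each vibration an entropy between that of a harmonic oscillator and that of a free rotor, closer to the rotor the softer the vibration, while zero-point energy and enthalpy stay harmonic. In free energy the same saddle point carries a 37.2 kcal/mol barrier, in free energy (Grimme's treatment of low modes, 1 atm and 298 K), above the isolated molecules. The barrier measured from the separated molecules grows by 15.3 kcal/mol as free energy takes the place of electronic energy.

Now the zero. So far I have used the separated molecules. The second zero holds both partners in one structure. The calculation then has a 27.5 kcal/mol barrier, in electronic energy, above the complex of the two partners. From the complex of both partners the electronic barrier is 5.6 kcal/mol higher than from the isolated molecules. I turn to free energy once more, and the same saddle point carries a 30.4 kcal/mol barrier, in free energy, above the complex of both partners. The potential was trained to match ωB97M-V in def2-TZVPD.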